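The 2-pyridyl member: `CC[C:1]#[N+:3][CH2-:5].c1ccc([C:4]#[CH:8])nc1>>CC[C:1]1=[N:3][CH2:5][CH:8]=[C:4]1c1ccccn1`. The 3-pyridyl member: `CC[C:1]#[N+:3][CH2-:5].c1cncc([C:4]#[CH:8])c1>>CC[C:1]1=[N:3][CH2:5][CH:8]=[C:4]1c1cccnc1`. The two reactions shown share their class: either one, taken from left to right as drawn, is a 1,3-dipolar cycloaddition of a nitrile ylide to an alkyne.

The two members differ in one place, the position of the ring nitrogen in the pyridyl group: in the 2-pyridyl member it is bonded directly to the ring carbon that carries C4, and in the 3-pyridyl member one ring carbon stands between them. The left-hand side of each reaction holds two molecules. One is the nitrile ylide, with C1 bearing an ethyl group, a positive formal charge on N3 and a negative formal charge on the methylene carbon C5. The other is the terminal alkyne, with a triple bond C4-C8 and a hydrogen on C8. The right-hand side of each reaction holds one uncharged molecule built around a five-membered ring that contains one nitrogen. C1-C4 and C5-C8 are new bonds, and they close that ring. C4-C8 is a double bond on the right-hand side, and the triple bond from carbon to nitrogen has become a double bond in the ring. On both sides the pyridyl group stands directly on C4, an atom whose bonds change.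

Lower means more negative or less positive, and a lower member is named only where the two differ by more than 1.0 kcal/mol; one definition serves both members: right-hand side less left-hand side, taken between the separate, relaxed molecules of the two sides; in the solvent model no structure is relaxed again: reactants and products stand as optimised in the gas phase; what is compared throughout is the electronic reaction energy at B3LYP-D3(BJ)/def2-SVP. In the gas phase the 2-pyridyl member shows a reaction energy of -96.2 kcal/mol, the 3-pyridyl member one of -92.4 kcal/mol, so that the 2-pyridyl member lies 3.8 kcal/mol lower. For the reaction energy in a conductor-like polarizable continuum model of toluene the calculation returns -95.0 kcal/mol for the 2-pyridyl member and -92.0 kcal/mol for the 3-pyridyl member: a difference of 3.0 kcal/mol, and the 2-pyridyl member lies lower. The difference, the 3-pyridyl member's reaction energy less the 2-pyridyl member's, is itself a reaction energy: that of a formal exchange, the 3-pyridyl member's reaction run forwards and the 2-pyridyl member's run backwards. The step from the gas phase to the conductor-like model of toluene changes the reaction energy of the 2-pyridyl member by +1.2 kcal/mol and that of the 3-pyridyl member by +0.4 kcal/mol; with its sign, the difference is +3.8 kcal/mol before and +3.0 kcal/mol after the change, 0.8 kcal/mol apart. From 187 reactions of this class 175 pairs were formed and counted: this change of medium shifts a reaction energy by 0.6 kcal/mol and the difference within a pair by 0.2 kcal/mol, median sizes; in eight pairs out of ten the difference changes by at most 0.3 kcal/mol; of 99 pairs with a lower member in the gas phase, that member is still the lower in the conductor-like model of toluene in 93, the other one in none, and the call is too close in 6; that count includes this pair. If a further pair from the class is to be judged, the difference in the gas phase serves as the estimate in the conductor-like model of toluene, to within 0.3 kcal/mol eight times out of ten; the lower member stays the lower in 93 of 99 pairs that can be ranked; single reaction energies are shifted at least twice as much, 0.6 kcal/mol against 0.2 kcal/mol in the median; what is measured is the change of medium, not the error of the continuum model. Carried over unchanged, this pair's difference would be off by 0.8 kcal/mol, outside the 0.3 kcal/mol allowed; the 2-pyridyl member stays the lower member, in the gas phase and in the conductor-like model of toluene.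

How often such an estimate holds was counted on some computed cases of the class; for further cases it may hold less often.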